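`[n:3]1c(N(CCC)C(C2CC2)C2CC2)n[n:7]([CH3:9])[c:5]1-[c:4]1[cH:6]c(F)c(c[c:1]1[Cl:8])Cl`

The groups beside the bond C4-C5 are where you begin, in this molecule, where a five-membered ring meets a six-membered ring: `[n:3]1c(N(CCC)C(C2CC2)C2CC2)n[n:7]([CH3:9])[c:5]1-[c:4]1[cH:6]c(F)c(c[c:1]1[Cl:8])Cl`. Which groups are they? Of the four atoms beside the axis, N7 bears a methyl group, N3 is bare, C1 bears a chlorine and C6 bears a hydrogen. What happens here is a turn around the bond that joins two aromatic rings, by way of the flat form. Which way round do the rings go? At the top of the barrier C1 faces N3 and C6 faces N7. A second flat form, C1 beside N7, was left out. Every bond stays in place along the path, and your attention belongs to the turn about C4-C5. Behind both geometries and energies stands OrbMol v2, which is a neural network potential.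

The forecaster reasoned from the drawing alone. Two contacts were seen arriving together: the chlorine on C1 pressing against the lone pair of N3, mainly an electrostatic repulsion, and H6 on C6 pushing into the methyl group on N7, a soft clash since the methyl can rotate and the five-membered ring splays its substituents outward. This route looked the easier one, because the other flat form would force chlorine against the methyl. Regained conjugation between the rings and in-plane bending of the bond angles were counted as offsets against that strain. The forecaster therefore settled on a moderate barrier, above that of an unsubstituted biaryl but well short of a locked system. At the start the rings were pictured as strongly twisted, with both sides of the bond hindered, yet held by conjugation just short of perpendicular. The distant amino group, the fluorine and the second chlorine were set aside as having little direct effect.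

Now turn to the calculation. How far do the rings travel? The angle between the two ring planes moves from about 60° through 0° at the top of the barrier to about 70°. For the twist at the start the guess was 58°, about 2° too narrow. The torsion C1-C4-C5-N7 measures 180° at the top of the barrier. What happens at the contacts? At the top of the barrier, where C1 meets N3, Cl8···N3 is down to 2.88 Å. Where C6 passes N7, the nearest approach is H6···H9 at 2.08 Å. What do the angle and the bond do meanwhile? In the starting form the angle C6-C4-C5 is 118°, at the top of the barrier 121°, in the final form 120°. C4-C5 moves from 1.47 Å in the starting form to 1.48 Å at the top of the barrier and to 1.48 Å in the final form. The potential stands in for ωB97M-V in def2-TZVPD. And what does the whole passage cost you? The scale is gas-phase electronic energy, from the starting minimum. You pay a 7.7 kcal/mol barrier. The path started from one initial conformer. The forecast of 5.0 kcal/mol for the barrier turned out 2.7 kcal/mol too low. The end lies 1.4 kcal/mol above the start. The final form then faces a barrier of 6.3 kcal/mol for the way back.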